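`C[C@@:1]1(c2ccncc2)[CH:6]=[CH:4][O:3]1>>C/[C:1](c1ccncc1)=[CH:6]/[CH:4]=[O:3]`

`C[C@@:1]1(C(F)F)[CH:6]=[CH:4][O:3]1>>C/[C:1](C(F)F)=[CH:6]/[CH:4]=[O:3]`

The pair shown is made of two reactions of a single class: from left to right as drawn, a four-electron ring opening of a 2H-oxete each time.

The 4-pyridyl member and the difluoromethyl member share the same reacting core: on the left-hand side of each stands a four-membered ring of C1, O3, C4 and C6, with a methyl group on C1. On the right-hand side of each stands an open-chain unsaturated aldehyde, with O3 as the carbonyl oxygen on C4 and C1 at the opposite end of the chain. The changes between the two sides are the same in both members. O3-C1 breaks, which opens the ring. O3-C4 rises to a double bond. C6-C1 rises to a double bond. C4-C6 drops to a single bond. No new bond joins two atoms that are unbonded on the left-hand side. The one group that is changed stands on C1: the 4-pyridyl member carries a pyridine ring, attached through the ring carbon opposite its nitrogen, and the difluoromethyl member carries a difluoromethyl group, attached through its carbon. C1 is an atom whose bonds change. On the left-hand side the group sits on this ring carbon, bonded to O3 and C6; on the right-hand side it sits on the same carbon, now doubly bonded to C6.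

What is compared throughout is the electronic reaction energy in the gas phase; one definition serves both members: right-hand side less left-hand side, taken between the reactant and the product, each at its lowest located minimum; reaction energies are ranked with their signs, the more negative being the lower, and not ranked at 1.0 kcal/mol or less apart; structures are not part of the comparison: reactants and products are those optimised at B3LYP-D3(BJ)/def2-SVP for both levels.

At B3LYP/def2-SVP the 4-pyridyl member shows a reaction energy of -27.4 kcal/mol, the difluoromethyl member one of -24.9 kcal/mol; the difference comes to 2.5 kcal/mol, and the lower value belongs to the 4-pyridyl member.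

At B3LYP-D3(BJ)/def2-SVP, -27.7 kcal/mol is computed as the reaction energy of the 4-pyridyl member, -24.9 kcal/mol as that of the difluoromethyl member; the 4-pyridyl member's reaction energy is the lower of the two, by 2.8 kcal/mol.

Run the difluoromethyl member's reaction forwards and the 4-pyridyl member's backwards, on paper: the energy of that exchange is the difluoromethyl member's reaction energy less the 4-pyridyl member's.

Putting B3LYP-D3(BJ)/def2-SVP in place of B3LYP/def2-SVP shifts the 4-pyridyl member's reaction energy by -0.3 kcal/mol and the difluoromethyl member's by 0.0 kcal/mol; the difference between the two changes by 0.3 kcal/mol, from +2.5 kcal/mol to +2.8 kcal/mol.

For 368 pairs from 264 reactions of the class, one reaction energy shifts by 0.6 kcal/mol and a pair's difference by 0.3 kcal/mol (median sizes); in eight pairs out of ten the difference changes by 0.6 kcal/mol at most; for the 310 pairs that can be ranked at B3LYP/def2-SVP, the ranking at B3LYP-D3(BJ)/def2-SVP is the same in 297, reversed in none and too close to call in 13; this pair was itself counted.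

For a pair of the class that was not counted, take the difference as it stands at B3LYP/def2-SVP and use that value at B3LYP-D3(BJ)/def2-SVP: eight pairs out of ten stay within 0.6 kcal/mol; in 297 of the 310 ranked pairs the lower member stays the same; for a single reaction energy the median shift is 0.6 kcal/mol, two times the difference's 0.3 kcal/mol or more; agreement between the two settings is counted; the accuracy of either level is a separate matter.

For this pair the rule is off by 0.3 kcal/mol, a miss within the 0.6 kcal/mol that covers eight pairs in ten; the 4-pyridyl member stays the lower member, at B3LYP/def2-SVP and at B3LYP-D3(BJ)/def2-SVP.

How often such an estimate holds was counted on some computed cases of the class; for further cases it may hold less often.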